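The bonds to be made or changed are those between the labelled atoms of `C[C:3]#[N+:6][C-:5](C1CCCC1)[CH:9]=[CH2:4]>>C[C:3]1=[N:6][C:5](C2CCCC2)=[CH:9][CH2:4]1`: C3-C4, C5-C9 and C9-C4. The step drawn here, read from left to right, is a 1,5-electrocyclisation of a C-vinyl nitrile ylide. The reactant is an open chain of five labelled atoms, C3, N6, C5, C9 and C4, with a formal positive charge on N6 and a formal negative charge on C5. C3 carries a methyl group and is joined to N6 by a triple bond. C5 carries the cyclopentyl group and is bonded to N6 on one side and to C9 on the other. C9 bears one hydrogen and is doubly bonded to C4, a methylene end with two hydrogens. The two termini of the chain are C3 and C4, and in the reactant they share no bond. The methyl group and the cyclopentyl group, which is attached through one of its ring carbons, hold no bond that changes between the two structures. C3-C4 forms as a new single bond. C9-C4 drops to a single bond, and C5-C9 rises to a double bond. The triple bond from the methyl-bearing carbon to nitrogen is drawn as a double bond in the product, and both formal charges are absent there. The product is a neutral five-membered ring of four carbons and one nitrogen, in which C3 bears the methyl group and the new bond to the ring methylene C4, while C5 bears the cyclopentyl group and the double bond to C9. Electronic energies in the gas phase, barriers from the reactant at its lowest located minimum; both levels on geometries from B3LYP-D3(BJ)/def2-SVP. This step's barrier reads 12.2 kcal/mol at B3LYP/def2-SVP and 11.5 kcal/mol at B3LYP-D3(BJ)/def2-SVP, a move by -0.7 kcal/mol. Over 39 steps of the class, computed alike, that change has a median of -0.8 kcal/mol; its middle eight tenths run from -1.5 kcal/mol to -0.2 kcal/mol: this step lies inside that span. A next step of this class computed alike: its barrier at B3LYP/def2-SVP plus the class's median, give or take 0.7 kcal/mol, is what to expect at B3LYP-D3(BJ)/def2-SVP: it held in eight of ten or more of these steps. For this step the sum is 11.4 kcal/mol and the barrier at B3LYP-D3(BJ)/def2-SVP 11.5 kcal/mol: 0.1 kcal/mol apart, within the allowance; taken as it is, the barrier at B3LYP/def2-SVP misses that at B3LYP-D3(BJ)/def2-SVP by 0.7 kcal/mol; this step is one of the 39 steps counted.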